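In `CCOC(=O)[C@@H:3](C)[c:5]1[n:8][o:1][c:6](=O)[o:9]1>>CCOC(=O)[C@@H:3](C)[N:8]=[C:5]=[O:9].O=[C:6]=[O:1]`, the bond to be made is C3-N8, and the bonds to be broken are C3-C5, N8-O1 and C6-O9. As drawn, from left to right, this step is a loss of carbon dioxide from a dioxazolone to an isocyanate (the Lossen type). The reactant, `CCOC(=O)[C@@H:3](C)[c:5]1[n:8][o:1][c:6](=O)[o:9]1`, is an ethyl ester whose alpha carbon carries a five-membered ring of two carbons, two oxygens and one nitrogen. Within that ring, C5 is bonded to N8 and O9, O1 links N8 to C6, and C6 also bears a carbonyl oxygen outside the ring. C3 is a stereocentre, and its substituents are a hydrogen, a methyl group, the ester carbonyl carbon and C5. The product side holds two separate molecules. One, `CCOC(=O)[C@@H:3](C)[N:8]=[C:5]=[O:9]`, is an isocyanate in which C3 has passed from C5 to N8, and C5 stands between N8 and O9 with a double bond to each. C5-O9 rises to a double bond. The other, `O=[C:6]=[O:1]`, is carbon dioxide, built from C6, O1 and the carbonyl oxygen of the ring. O1-C6 rises to a double bond. The two ring oxygens end in different molecules: O9 in the isocyanate, O1 in carbon dioxide. By reaction energy is meant the difference between the separate, relaxed molecules of the two sides; both levels are run on one set of geometries, from B3LYP-D3(BJ)/def2-SVP; electronic energies in the gas phase are used throughout. At B3LYP/def2-SVP this step's reaction energy is -44.5 kcal/mol; at B3LYP-D3(BJ)/def2-SVP it is -41.1 kcal/mol; that is a shift of +3.4 kcal/mol. Among the 256 steps counted for this class, the shift has a median of +3.5 kcal/mol, eight of ten from +3.2 kcal/mol to +4.2 kcal/mol; this step, one of those counted, lies inside that span. On a further step of the class, its reaction energy at B3LYP/def2-SVP plus 3.5 kcal/mol stands for the one at B3LYP-D3(BJ)/def2-SVP, usually to within 0.7 kcal/mol, that span's farthest reach from its median; such a margin covers the move from one level to the other and says nothing of the error left at the second. Applied to this step, the rule turns -44.5 kcal/mol into -41.0 kcal/mol (plus 3.5 kcal/mol), where B3LYP-D3(BJ)/def2-SVP gives -41.1 kcal/mol, 0.1 kcal/mol away, inside the margin.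

How often such an estimate holds was counted on some computed cases of the class; for further cases it may hold less often.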